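Boron in `[BH3-][NH2+]C(C)(C)C` carries three hydrogens, and the neighbouring nitrogen carries two hydrogens and a tert-butyl group. The two reactions differ in the carbonyl partner: `C=O` in the hydrogen member, `CC=O` in the methyl member. With labels, the hydrogen member is drawn as `CC(C)(C)[NH2+:7][BH3-:1].[CH2:4]=[O:8]>>CC(C)(C)[NH:7][BH2:1].[CH3:4][OH:8]`. H1 moves from B1 to C4, and H7 moves from N7 to O8. H1-C4 and H7-O8 form, while B1-H1 and H7-N7 break. The group that varies stands on C4, an atom that gains a bond: a hydrogen in one member, a methyl group in the other.

What should that group do to the barrier? The forecaster reasoned that the methyl group would donate into the carbonyl and leave C4 less electron-poor. It judged that this should work against the hydride arriving at C4. The forecaster reasoned as well that the extra carbon on C4 would stand in the way of a hydride coming from boron. The forecaster concluded that the hydrogen member should have the lower barrier, and it guessed a figure for the gap.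

The level is ωB97M-V/def2-TZVP//B3LYP-D3(BJ)/def2-SVP in the gas phase and the energies are given in electronic energy, unless something else is named; a barrier is counted from the separated molecules. The blind forecast that the hydrogen member would have the lower barrier holds: the barrier in electronic energy above the separated molecules at ωB97M-V/def2-TZVP//B3LYP-D3(BJ)/def2-SVP in the gas phase for the hydrogen member, 1.1 kcal/mol, is lower than that for the methyl member, 4.5 kcal/mol. The size of the gap comes next. The blind forecast of 3.0 kcal/mol for the gap by which the hydrogen member would lie below the other, both barriers taken in electronic energy above the separated molecules at ωB97M-V/def2-TZVP//B3LYP-D3(BJ)/def2-SVP in the gas phase, came out 0.4 kcal/mol too small, which counts as a hit. In the calculation, the barrier in electronic energy above the separated molecules at ωB97M-V/def2-TZVP//B3LYP-D3(BJ)/def2-SVP in the gas phase of the methyl member lies 3.4 kcal/mol above that of the hydrogen member.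

How far has each bond come at the two saddle points? Bond orders are Wiberg bond orders in the IAO basis and charges are IAO charges, at B3LYP-D3(BJ)/def2-SVP. The transition state is early in both members. The group stands on C4. The bonds to ask about are H1-C4 and B1-H1, which share H1; then come the two bonds to H7. The hydrogen member shows 1.40 Å for H7-O8 and 1.38 Å for H1-C4 and 1.13 Å for H7-N7 and 1.38 Å for B1-H1 at the transition state of the hydrogen member. The methyl member shows 1.36 Å for H7-O8 and 1.37 Å for H1-C4 and 1.15 Å for H7-N7 and 1.38 Å for B1-H1 at the transition state of the methyl member. The two members are about the same in the H1-C4 distance, the H7-N7 distance, the B1-H1 distance, the charge on H7, the charge on N7, the charge on B1, the charge on H1 and the charge on O8, all at the transition state. That leaves H7-O8, the new bond at O8. H7-O8 at the transition state of the methyl member, 1.36 Å, is shorter than that bond at the transition state of the hydrogen member, 1.40 Å.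

How evenly do the bonds change within each member? At the transition state of the hydrogen member, B1-H1 and H1-C4 are about equally far along, and at the transition state of the hydrogen member, H7-O8 is less advanced than H1-C4. H7-O8 and H7-N7 are about equally far along at the transition state of the hydrogen member. The methyl member gives the same account of its own bonds: B1-H1 and H1-C4 are about equally far along at the transition state of the methyl member, and H1-C4 is further along than H7-O8 at the transition state of the methyl member. At the transition state of the methyl member, H7-O8 and H7-N7 are about equally far along.

What sits on the carbon that carries the varied group? The charge on C4 at the transition state of the methyl member, 0.18 e, is more positive than that at the transition state of the hydrogen member, 0.05 e.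

Where does the step end? Both members give `BNC(C)(C)C`, beside `CO` from the hydrogen member and `CCO` from the methyl member. The reaction energy in electronic energy between the separate, relaxed molecules of the two sides at ωB97M-V/def2-TZVP//B3LYP-D3(BJ)/def2-SVP in the gas phase for the hydrogen member, -25.9 kcal/mol, is lower than that for the methyl member, -20.1 kcal/mol.

How do the two barriers read at the level of the geometries? The barrier in electronic energy above the separated molecules at B3LYP-D3(BJ)/def2-SVP in the gas phase for the hydrogen member, -5.6 kcal/mol, is lower than that for the methyl member, -2.0 kcal/mol.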